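Notes to self, one step: `C(=O)(Nc1nc(cc(N2CCN(C)CC2)n1)-c1ccncc1)c1ccc(-[c:6]2[n:10][n:1][c:4](C)[n:8][n:3]2)cc1.[CH:11]1=[CH:2]CC1>>[C@:6]12([N:10]=[N:1][C@@:4]([N:8]=[N:3]2)(C)[C@H:11]2CC[C@H:2]21)c1ccc(cc1)C(=O)Nc1nc(-c2ccncc2)cc(N2CCN(CC2)C)n1`

The forecaster pictured the electron-poor tetrazine ring reacting through its carbons C4 and C6. It expected the double bond C2-C11 to add across those carbons in one boat-like transition state. The cyclobutene was thought to be a moderately activated partner with a raised highest occupied orbital. The forecaster judged the tetrazine to carry only one mildly activating group, the aryl ring with its para amide. It expected the methyl group on C4 to donate slightly and lower the electrophilicity of the ring. The forecaster reasoned that the barrier would come mainly from distorting the flat ring into a boat. It expected pyramidalising the alkene carbons to add to that cost.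

For the geometry the forecaster expected a fairly early transition state. It reasoned that the symmetric alkene and the modest difference between the two tetrazine substituents would keep the forming bonds close in length. The forecaster argued that pyramidalising C6 would cost some conjugation with the aryl ring. It expected this cost to keep C6-C2 back slightly. The methyl-bearing C4 should lose no conjugation. The forecaster reasoned that the aryl side would be somewhat more electrophilic and that the two effects would nearly cancel. It concluded that C4-C11 would be slightly shorter than C6-C2.

Now the drawing itself. The tetrazine ring of the substrate runs C6, N10, N1, C4, N8, N3. C6 bears the aryl ring with the amide, and C4 bears the methyl group. The cyclobutene brings C2 and C11, joined by its double bond. In the product C6-C2 and C4-C11 have formed, and C2-C11 has dropped to a single bond. N1-N10 and N3-N8 are drawn there as double bonds, and these nitrogen pairs bridge C6 and C4. The four-membered ring of the cyclobutene stays on, fused at C2-C11.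

The drawing shows a cycloaddition of an alkene to a tetrazine, as far as the bicycle that still holds nitrogen.

The neural network potential OrbMol v2 yielded the geometries and energies. The potential approximates ωB97M-V/def2-TZVPD. A small network trained on similar steps at the potential's target DFT level corrected geometries and energies alike.

For the energies: the zero is the two partners' complex, with gas-phase electronic energy.

The height comes next. The calculation assigns this step a barrier that comes to 15.0 kcal/mol. The blind forecast of 15.5 kcal/mol for the barrier turned out 0.5 kcal/mol too high. For the two sides of the step, the figure to note is a reaction energy that comes to -23.1 kcal/mol from the first minimum to the last. Just one starting conformer and arrangement of the partners was followed.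

A convention for the numbers on bonds: the charges and the Wiberg bond orders are those of GFN2-xTB.

The saddle point shows a bond order of 0.27 for C6-C2 at the saddle point and a bond order of 0.31 for C4-C11. The alkene bond of the cyclobutene stands at a bond order of 1.52 for C2-C11. Around C6 the ring has a bond order of 1.24 for N10-C6 and a bond order of 1.23 for C6-N3. Around C4 it has a bond order of 1.23 for C4-N1 and a bond order of 1.23 for C4-N8. The nitrogen pairs come to a bond order of 1.54 for N1-N10 and a bond order of 1.55 for N3-N8. As for the partners, the substrate has taken up electron density at the transition state, and the cyclobutene has given up electron density at the transition state.

For comparison, the optimised product has a C6-C2 separation of 1.55 Å at the product end of the path and C4-C11 measuring 1.54 Å at the product end.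

Back at the transition state, the computed structure has C6-C2 at 2.18 Å in the transition state. The forecast of 2.23 Å for C6-C2 was 0.05 Å too long. The other forming bond shows C4-C11 of length 2.12 Å at the saddle point. The guess of 2.20 Å for C4-C11 was 0.08 Å too long.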